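`C[c:7]1[nH][c:1](=O)[o:4][c:8]1O`

A: Four atoms carry the change: C1, O4, C8 and C7, and at the saddle point they form a ring of four. The starting ring is `C[c:7]1[nH][c:1](=O)[o:4][c:8]1O`. In it C1 is the carbonyl carbon, bonded to the ring nitrogen and to O4. O4 is bonded on to C8, the carbon with the hydroxyl group. C8 is bonded to C7, the carbon with the methyl group, and C7 closes the ring through the nitrogen.

B: And the product?

A: It is `C[C@:7]1([C:8](O)=[O:4])N[C:1]1=O`. C1-O4 breaks and C1-C7 forms. C1, C7 and the nitrogen then make a ring of three atoms, with the carbonyl oxygen still on C1. C8 leaves the ring and hangs on C7 as a carboxylic acid group. C8-O4 rises to a double bond. C8-C7 drops to a single bond. C7 now holds four different neighbours: the methyl group, the nitrogen, C1 and C8.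

B: So C1 travels from O4 to C7, across C8. How high is the saddle point for that move? And how much does the answer depend on the level that is asked?

A: A convention comes before any energy: the level is B3LYP-D3(BJ)/def2-SVP in the gas phase and the energies are given in electronic energy, unless something else is named; a barrier is counted from the minimum at the reactant end of the path.

B: Were the structures optimised again for each level?

A: They were optimised once; every other level is a single point on them. As the calculation gives it, keeping the structures of the saddle point and of the minima on both sides as B3LYP-D3(BJ)/def2-SVP gave them, the barrier in electronic energy above the minimum at the reactant end of the path in the gas phase is 48.9 kcal/mol at B3LYP-D3(BJ)/def2-SVP, 49.4 kcal/mol at B3LYP/def2-SVP and 49.2 kcal/mol at ωB97M-V/def2-TZVP.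

B: That is the climb. What about the two ends of the path?

A: At the geometry's own level the calculation gives a reaction energy in electronic energy between the minima at the two ends of the path at B3LYP-D3(BJ)/def2-SVP in the gas phase that comes to 21.3 kcal/mol. With the dispersion term left out it gives a reaction energy in electronic energy between the minima at the two ends of the path at B3LYP/def2-SVP//B3LYP-D3(BJ)/def2-SVP in the gas phase that comes to 21.7 kcal/mol. The third level gives a reaction energy in electronic energy between the minima at the two ends of the path at ωB97M-V/def2-TZVP//B3LYP-D3(BJ)/def2-SVP in the gas phase that comes to 20.1 kcal/mol.

B: Back to the barrier, then. What does the dispersion term do to it?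

A: According to the calculation, at B3LYP-D3(BJ)/def2-SVP, in electronic energy, the D3(BJ) dispersion term moves the barrier, counted from the minimum at the reactant end of the path, by 0.4 kcal/mol, which counts as about the same.

B: And the change of both functional and basis set?

A: The calculation finds that going from B3LYP-D3(BJ)/def2-SVP to ωB97M-V/def2-TZVP//B3LYP-D3(BJ)/def2-SVP, in electronic energy in the gas phase, moves the barrier, counted from the minimum at the reactant end of the path, by 0.3 kcal/mol, which counts as about the same.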